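Looking at `O=[CH:7][O:1][CH:3]1C[C:5]1=O`, the forecaster thought of a three-membered ring that would open readily. The forecaster reasoned that the ring bond should be weak and that the open chain should lie below the ring compound in energy. The forecaster pictured C3 becoming short of electrons as the ring bond stretched, and it thought that the lone pairs of the attached oxygen would steady that carbon. The forecaster mistakenly argued that C5 would then take on the character of an enolate carbon, which it thought would suit an attack on the formyl carbon; C5 is the ketone carbon itself, so taking the ring bond's electrons would make it like an acyl anion instead. This supposed push and pull was expected to keep the barrier under that of a plain four-centre shift. The forecaster judged that a tight four-membered arrangement with three bonds changing at once would be demanding all the same, and it guessed the barrier on these two counts. On geometry, the forecaster expected the ring bond to be stretched somewhat beyond a normal carbon-carbon distance and the new carbon-carbon contact to be longer than that. The forecaster concluded that ring opening and bond making would both be about equally developed, so the transition state should be central.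

What the drawn structures themselves show is plain enough. The whole step is `O=[CH:7][O:1][CH:3]1C[C:5]1=O>>O=[CH:7][C:5](=O)C[CH:3]=[O:1]`. In the reactant, C3 and C5 are two members of the three-membered ring, C5 carries the ketone oxygen, and C3 carries O1, which holds the formyl carbon C7. In the product `O=[CH:7][C:5](=O)C[CH:3]=[O:1]` the ring is gone. C5-C3 breaks, C7-O1 breaks, and C5-C7 forms. C3-O1 rises to a double bond, so O1 is an aldehyde oxygen in the product. The four atoms C3, O1, C7 and C5 make up the ring of the transition state.

Now the geometry of that four-membered ring. The calculation gives 1.84 Å for C5-C3 and 1.69 Å for C7-O1 and 2.00 Å for C5-C7 at the transition state. A word on terms: by bond order is meant the Wiberg bond order in the IAO basis, by charge the IAO charge, at B3LYP-D3(BJ)/def2-SVP on the data set's geometries. The calculation gives a bond order of 0.42 for C5-C3 at the transition state, a bond order of 0.55 for C7-O1 and a bond order of 0.37 for C5-C7. The fourth side of the ring shows a bond order of 1.26 for C3-O1. On how far each bond has changed: C5-C3 has made 57% of its change in bond order, and C7-O1 has made 49% of its change in bond order. For the new bond, C5-C7 has made 40% of its change in bond order. Over the set, on average the three forming and breaking bonds stand at 49% of their change in bond order. The charges on the ring atoms come out as a charge of 0.29 e on C5, a charge of 0.29 e on C7 and a charge of -0.40 e on O1. The calculation also gives a charge of 0.18 e on C3.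

That leaves the question of how high the saddle point stands. On the convention: what follows is electronic energy at B3LYP-D3/TZVP in the gas phase wherever nothing else is named, with each barrier counted from the reactant as the data set optimised it on its own. Bond orders and charges are ours, at B3LYP-D3(BJ)/def2-SVP on the geometries of the RGD1 data set; the energies are that set's own, at B3LYP-D3/TZVP; the set assigned the saddle point to this reaction with a trained classifier, and it reports no path followed from it at a DFT level. The data set lists this step in the opposite direction: the side told here as the reactant is the one that it lists as the product, and the barrier told here is counted from the data set's own energies of the saddle point and of that side. For the ring opening with formyl shift the calculation gives a barrier of 56.1 kcal/mol in electronic energy at B3LYP-D3/TZVP in the gas phase (above the reactant as the data set optimised it on its own). Between the two sides it gives a reaction energy of -23.3 kcal/mol in electronic energy at B3LYP-D3/TZVP in the gas phase (between the molecules of the two sides, each as the data set optimised it on its own). For the back reaction it gives a 79.4 kcal/mol reverse barrier in electronic energy at B3LYP-D3/TZVP in the gas phase (above the product as the data set optimised it on its own).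

Now the verdicts, item by item. On the barrier: the blind forecast of 30.0 kcal/mol for the barrier in electronic energy at B3LYP-D3/TZVP in the gas phase (above the reactant as the data set optimised it on its own) lies 26.1 kcal/mol under the calculated value. On the ring bond: the blind forecast of 2.05 Å for C5-C3 at the transition state is 0.21 Å longer than the calculated value. On the new carbon-carbon bond: the forecast of 2.20 Å for C5-C7 is 0.20 Å longer than the calculated value. On the position of the saddle point: the blind forecast that the transition state would be central holds: the transition state is central.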